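Let us start with the bonds. In `N[CH:6]1[NH:5][C:8](=O)[CH2:9]1` two ring bonds have to go: C6-C9 breaks, and N5-C8 breaks. What remains of the ring are its other two edges. C6-N5 rises to a double bond, and C9-C8 rises to a double bond. We write the whole step on the board as `N[CH:6]1[NH:5][C:8](=O)[CH2:9]1>>[H]/[N:5]=[CH:6]\N.O=[C:8]=[CH2:9]`.

So one molecule falls into two. On one side we get `[H]/[N:5]=[CH:6]\N`, which keeps the amino group that was attached to C6. On the other side we get `[CH2:9]=[C:8]=O`, which keeps the carbonyl oxygen on C8 and the methylene end at C9. The four reacting atoms, N5, C6, C9 and C8, form a ring of four atoms at the saddle point.

Now we need an energy, and with it a convention. For everything that we write from here on, barriers are counted from the minimum at the reactant end of the path; unless something else is named they are given in electronic energy, in the gas phase, at B3LYP-D3(BJ)/def2-SVP. The saddle point and the minima on both sides of it were optimised at that level, and every other level that we look at is a single point on those same geometries.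

That leaves us with the questions for today. How much does the barrier of this ring opening move when we keep the geometries and change the level? Which way does it go each time? We go through the levels one name after another and begin with the shifts.

We begin with the level whose name stands closest to that of the geometries, and the calculation tells us that in electronic energy in the gas phase, the change from B3LYP-D3(BJ)/def2-SVP to B3LYP/def2-SVP//B3LYP-D3(BJ)/def2-SVP moves the barrier, counted from the minimum at the reactant end of the path, by 0.7 kcal/mol, which counts as about the same.

Next we turn to a level with another name and another basis set, and here the calculation gives that in electronic energy in the gas phase, the change from B3LYP-D3(BJ)/def2-SVP to M06-2X/def2-TZVP//B3LYP-D3(BJ)/def2-SVP raises the barrier, counted from the minimum at the reactant end of the path, by 1.8 kcal/mol.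

The remaining level on our list uses that same basis set under another name, and for it we find that in electronic energy in the gas phase, the change from B3LYP-D3(BJ)/def2-SVP to ωB97M-V/def2-TZVP//B3LYP-D3(BJ)/def2-SVP raises the barrier, counted from the minimum at the reactant end of the path, by 3.5 kcal/mol.

Those are the shifts. How high, then, is the climb itself at each of these levels? We write the values in one row on the board, in the order in which we just went through the levels, and according to the calculation, on the geometries optimised at B3LYP-D3(BJ)/def2-SVP, the saddle point's and those of the minima on both sides, the barrier in electronic energy above the minimum at the reactant end of the path in the gas phase comes to 44.5 kcal/mol at B3LYP-D3(BJ)/def2-SVP, 45.2 kcal/mol at B3LYP/def2-SVP, 46.3 kcal/mol at M06-2X/def2-TZVP and 48.0 kcal/mol at ωB97M-V/def2-TZVP.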